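`[CH:7]#[N+:4][CH2-:5].O=[N+]([O-])/[CH:2]=[CH:8]/C(F)(F)F`

Let us start with the bonds. Two new bonds are needed: C7-C8 forms, and C5-C2 forms. We draw the three-atom partner as `[CH:7]#[N+:4][CH2-:5]`, with C7 and C5 as the two ends and N4 between them, and the alkene as `O=[N+]([O-])/[CH:2]=[CH:8]/C(F)(F)F`, where C2 bears the nitro group and C8 bears the trifluoromethyl group. In the drawn product, `O=[N+]([O-])[C@H:2]1[CH2:5][N:4]=[CH:7][C@@H:8]1C(F)(F)F`, C8-C2 drops to a single bond, C7-N4 drops to a double bond, and the five atoms C2, C5, N4, C7 and C8 are joined in a ring.

What do we want to know? How high is the saddle point, and against what do we count it? And how does the answer depend on which kind of energy we quote, and on which level we ask?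

We fix our convention once: energies are given in electronic energy at ωB97M-V/def2-TZVP//B3LYP-D3(BJ)/def2-SVP in the gas phase, unless something else is named, and a barrier is counted from the separated molecules. With that settled, the calculation gives a barrier in electronic energy above the separated molecules at ωB97M-V/def2-TZVP//B3LYP-D3(BJ)/def2-SVP in the gas phase that comes to -5.6 kcal/mol. We write the sign down as it stands and go on through the kinds of energy.

The next kind takes in the vibrations at rest, and here we find a barrier in electronic energy with zero-point energy above the separated molecules at ωB97M-V/def2-TZVP//B3LYP-D3(BJ)/def2-SVP in the gas phase that comes to -4.3 kcal/mol. For the thermal step, going from electronic energy to enthalpy at B3LYP-D3(BJ)/def2-SVP in the gas phase moves the barrier, counted from the separated molecules, by 0.8 kcal/mol, which counts as about the same. Now the free energy: going from electronic energy to free energy (harmonic, 1 atm) at B3LYP-D3(BJ)/def2-SVP in the gas phase raises the barrier, counted from the separated molecules, by 13.2 kcal/mol. On our board that becomes a barrier in free energy (harmonic, 1 atm) above the separated molecules at ωB97M-V/def2-TZVP//B3LYP-D3(BJ)/def2-SVP in the gas phase that comes to 7.6 kcal/mol. What happens when the soft vibrations are handled differently? The computed answer is a barrier in free energy (low modes after Grimme, 1 atm) above the separated molecules at ωB97M-V/def2-TZVP//B3LYP-D3(BJ)/def2-SVP in the gas phase that comes to 8.1 kcal/mol.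

One more choice remains, the standard state. It is the reference concentration assigned to every species, one mole per litre for a dissolved species in place of the pressure of one atmosphere used for a gas. With the harmonic treatment kept, we get a barrier in free energy (harmonic, 1 M) above the separated molecules at ωB97M-V/def2-TZVP//B3LYP-D3(BJ)/def2-SVP in the gas phase that comes to 5.7 kcal/mol.

Before we write the final entry of that series, we turn to the level of theory on the same geometries. Side by side, keeping the structures of the saddle point and of the minima on both sides as B3LYP-D3(BJ)/def2-SVP gave them, the barrier in electronic energy above the separated molecules in the gas phase is -8.8 kcal/mol at B3LYP-D3(BJ)/def2-SVP, -9.5 kcal/mol at B3LYP-D3(BJ)/6-31G(d), -9.1 kcal/mol at M06-2X/6-31G(d), -9.4 kcal/mol at PBE0-D3(BJ)/def2-SVP and -5.6 kcal/mol at ωB97M-V/def2-TZVP. Against the geometry's own level we can take them one at a time. With the other basis set, going from B3LYP-D3(BJ)/def2-SVP to B3LYP-D3(BJ)/6-31G(d)//B3LYP-D3(BJ)/def2-SVP, in electronic energy in the gas phase, moves the barrier, counted from the separated molecules, by 0.7 kcal/mol, which counts as about the same. For the next functional, going from B3LYP-D3(BJ)/def2-SVP to M06-2X/6-31G(d)//B3LYP-D3(BJ)/def2-SVP, in electronic energy in the gas phase, moves the barrier, counted from the separated molecules, by 0.3 kcal/mol, which counts as about the same. And for the one after that, going from B3LYP-D3(BJ)/def2-SVP to PBE0-D3(BJ)/def2-SVP//B3LYP-D3(BJ)/def2-SVP, in electronic energy in the gas phase, moves the barrier, counted from the separated molecules, by 0.6 kcal/mol, which counts as about the same.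

We come back to the free energy with both choices made, and the bottom line of the board holds a barrier in free energy (low modes after Grimme, 1 M) above the separated molecules at ωB97M-V/def2-TZVP//B3LYP-D3(BJ)/def2-SVP in the gas phase that comes to 6.2 kcal/mol.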